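`CN(C)[C:1](=O)[CH:5](C)[C-:3]=[NH2+:9]`

Look for C1-C3 and C1-C5, the bonds to be made and broken, in this reaction: `CN(C)[C:1](=O)[CH:5](C)[C-:3]=[NH2+:9]>>CN(C)[C:1](=O)/[C:3]([NH2:9])=[CH:5]/C`. The class of this step gathers steps that start from one molecule, drawn from a public data set and recomputed alike, in each of which, as here, a carbon-carbon bond forms, a carbon-carbon bond breaks, a carbon-carbon single bond becomes a double bond and a carbon-nitrogen double bond becomes a single bond. The sorting looks at the changing bonds and at which of them share an atom, at nothing beyond in the molecule; the members hold up to 10 non-hydrogen atoms.

What do you have in the reactant? Start at C5, a carbon bearing one hydrogen and one methyl group. C5 is bonded to C3 and to C1, the carbonyl carbon of a dimethylamide group. And C3? It bears no hydrogen, carries a formal negative charge, and is doubly bonded to N9, which carries a formal positive charge and two hydrogens. The molecule is neutral overall.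

What does the step do to this arrangement? The dimethylamide group passes from C5 to C3: C1-C5 breaks, C1-C3 forms. C3-N9 drops to a single bond, and C3-C5 rises to a double bond. At the saddle point, C1, C3 and C5 form a ring of three atoms, and N9 lies outside it.

What is new in the product? You now have a carbon-carbon double bond between C3 and C5, with C3 bearing the amide carbon and an amino group, and both formal charges are gone.

Gas phase, electronic energies, barriers from the minimum at the reactant end of the path; the geometries come from B3LYP-D3(BJ)/def2-SVP. This step's barrier is 26.3 kcal/mol at B3LYP/def2-SVP and 26.5 kcal/mol at B3LYP-D3(BJ)/def2-SVP: it moves by +0.2 kcal/mol. Its class, 137 steps computed alike, has a median of +0.2 kcal/mol for that change, with eight of ten from -0.4 kcal/mol to +0.6 kcal/mol: this step lies inside that span. A small median move, +0.2 kcal/mol: the allowance is what to mind; for a next step computed alike expect the barrier at B3LYP-D3(BJ)/def2-SVP within 0.6 kcal/mol of its barrier at B3LYP/def2-SVP plus the class's median: in the class itself that held for eight of ten or more of the steps. Taken as it is, this step's barrier at B3LYP/def2-SVP misses the one at B3LYP-D3(BJ)/def2-SVP by 0.2 kcal/mol; the class's median added gives a sum of 26.5 kcal/mol, 0.0 kcal/mol away: within the allowance. This step belongs to the 137 steps counted.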